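Student: Which bonds have to be made and which broken in `Fc1ccc([C:6]#[N+:2][CH2-:1])cc1.Fc1ccc([C:3]#[CH:4])cc1>>Fc1ccc([C:6]2=[N:2][CH2:1][CH:4]=[C:3]2c2ccc(F)cc2)cc1`, and what does the step's reaction energy come to?

Tutor: Two bonds have to be made, C6-C3 and C1-C4, and each joins an atom of one molecule on the left to an atom of the other. As drawn, from left to right, this step is a 1,3-dipolar cycloaddition of a nitrile ylide to an alkyne. On the left, C6, N2 and C1 make a chain of three heavy atoms, with a triple bond from C6 to N2 and a single bond from N2 to C1. As drawn, this molecule bears a formal plus charge on N2 and a formal minus charge on C1. The other molecule is a terminal alkyne, and its triple bond is C3-C4.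

The right side holds one molecule, a five-membered ring made of C6, N2, C1, C4 and C3, with nitrogen as its one heteroatom. No bond is broken outright. C3-C4 drops to a double bond, and the carbon-nitrogen triple bond of the ylide drops to a double bond as well. The product carries no formal charge.

Now look at what the reacting atoms bear. The new bond C6-C3 links the two carbons that each carry a para-fluorophenyl group. The new bond C1-C4 links the two carbons that carry hydrogen, two on C1 and one on C4.

The class is one in which two molecules become one; the geometries, the harmonic frequencies and the energies all come from one level, B3LYP-D3(BJ)/def2-SVP in the gas phase; a reaction energy here is the product side's energy less the reactant side's, taken between the separate, relaxed molecules of the two sides; 298.15 K, every species an ideal gas at 1 atm. This step's reaction energy: -90.8 kcal/mol in electronic energy, -71.8 kcal/mol in free energy; the correction is +19.0 kcal/mol. Two molecules end as one, so free motion has turned into vibration: the entropy term alone comes to +15.0 kcal/mol; beside the entropy term stands +4.0 kcal/mol of zero-point energy and thermal enthalpy. Over all 22,021 computed steps in which two molecules become one, whatever their class, none larger than 28 non-hydrogen atoms, the median correction is +18.1 kcal/mol, four in five from +16.1 kcal/mol to +19.7 kcal/mol; for a similar step of a class not counted here: add 18.1 kcal/mol to its electronic reaction energy; margin 2.0 kcal/mol. That count is mostly of cycloadditions, though, and a whole class of any kind can lie outside its margin, often at about 15 kcal/mol. In this one class 296 steps are counted: median correction +19.5 kcal/mol, four fifths of them between +18.7 kcal/mol and +20.5 kcal/mol; the step told here stands inside that range. Knowing the class sharpens the estimate: add 19.5 kcal/mol to the electronic reaction energy of a further step to reach the one in free energy, margin 1.0 kcal/mol, as far as that range reaches from the median; neither margin says how accurate a reaction energy is at this level: each measures the spread of the correction. For this step the count of molecules alone leads to -72.7 kcal/mol, the calculation to -71.8 kcal/mol: a gap of 0.9 kcal/mol, inside the count's margin of 2.0 kcal/mol. By the class's rule the estimate is -90.8 kcal/mol plus 19.5 kcal/mol, or -71.3 kcal/mol: a gap of 0.5 kcal/mol to the computed -71.8 kcal/mol, inside that rule's margin of 1.0 kcal/mol; here the class's rule comes nearer.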